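`[CH:5]#[N+:7][S-:6].CO[C@H](C)[CH:2]=[O:1]`

When somebody quotes the barrier of this step, which number do they mean?

Start with what the drawing shows. On one side stands a nitrile sulfide: C5 carries one hydrogen and a triple bond to N7, which has a positive formal charge, and N7 is bonded to S6, which has a negative formal charge. On the other side stands an aldehyde: C2 carries a hydrogen and a double bond to O1, and next to C2 stands a stereocentre bearing a methoxy group and a methyl group. The step as drawn is `[CH:5]#[N+:7][S-:6].CO[C@H](C)[CH:2]=[O:1]>>CO[C@H](C)[C@@H:2]1[CH:5]=[N:7][S:6][O:1]1`. Two bonds form, C5-C2 and S6-O1. C2-O1 drops to a single bond, and C5-N7 is drawn triple on the left and double on the right. The product `CO[C@H](C)[C@@H]1C=NSO1` holds a five-membered ring.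

As drawn, from left to right, this step is a 1,3-dipolar cycloaddition of a nitrile sulfide to a carbonyl group. This way round is computed here as a rival to the other one; whether partners of these two kinds take it in an experiment is not said here.

Your question now splits into three. From where is the count taken? How far does the number move when the method for the energy changes? What does a surrounding continuum do to it?

We need one convention to stand on: what follows is electronic energy at ωB97M-V/def2-TZVP on geometries from B3LYP-D3(BJ)/def2-SVP in the gas phase wherever nothing else is named, with each barrier counted from the separated molecules. On that convention the step has a 14.5 kcal/mol barrier in electronic energy above the separated molecules at ωB97M-V/def2-TZVP//B3LYP-D3(BJ)/def2-SVP in the gas phase.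

The two partners can also meet in a complex at the reactant end of the path, and that minimum is a starting point of its own. The same saddle point then carries a 19.5 kcal/mol barrier in electronic energy above the complex of the two partners at ωB97M-V/def2-TZVP//B3LYP-D3(BJ)/def2-SVP in the gas phase.

How far apart do the two zeros lie with the method that built the geometries? Counted from the complex of the two partners the barrier in electronic energy at B3LYP-D3(BJ)/def2-SVP in the gas phase is 6.7 kcal/mol higher than counted from the separated molecules. One caution: in a basis of this size each partner borrows the other's basis functions once the two are close, which lowers the complex and the transition state by a few kcal/mol against the separated molecules (basis-set superposition).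

Next, hold the geometries fixed and change only the method. The barrier in electronic energy above the separated molecules in the gas phase, always with the saddle point and the minima on both sides as optimised at B3LYP-D3(BJ)/def2-SVP, comes to 9.7 kcal/mol at B3LYP-D3(BJ)/def2-SVP, 15.9 kcal/mol at M06-2X/def2-TZVP, 15.2 kcal/mol at ωB97X-D/6-311+G(d,p) and 14.5 kcal/mol at ωB97M-V/def2-TZVP. Measured against the method that built the geometries, in electronic energy in the gas phase, the change from B3LYP-D3(BJ)/def2-SVP to M06-2X/def2-TZVP//B3LYP-D3(BJ)/def2-SVP raises the barrier, counted from the separated molecules, by 6.2 kcal/mol. On the same comparison, in electronic energy in the gas phase, the change from B3LYP-D3(BJ)/def2-SVP to ωB97X-D/6-311+G(d,p)//B3LYP-D3(BJ)/def2-SVP raises the barrier, counted from the separated molecules, by 5.5 kcal/mol.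

What does a surrounding continuum do to the barrier? Going from the gas phase to a conductor-like polarizable continuum model of acetonitrile at B3LYP-D3(BJ)/def2-SVP, in electronic energy, raises the barrier, counted from the separated molecules, by 3.8 kcal/mol, and going from the gas phase to the SMD (solvation model based on density) continuum model of acetonitrile at B3LYP-D3(BJ)/def2-SVP, in electronic energy, raises the barrier, counted from the separated molecules, by 3.5 kcal/mol. Going from the gas phase to a conductor-like polarizable continuum model of toluene at B3LYP-D3(BJ)/def2-SVP, in electronic energy, raises the barrier, counted from the separated molecules, by 2.0 kcal/mol, and going from the gas phase to the SMD (solvation model based on density) continuum model of toluene at B3LYP-D3(BJ)/def2-SVP, in electronic energy, raises the barrier, counted from the separated molecules, by 1.9 kcal/mol.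

Where does the step lead? The step has a -13.2 kcal/mol reaction energy in electronic energy between the minima at the two ends of the path at B3LYP-D3(BJ)/def2-SVP in the gas phase. The path ends with a -25.0 kcal/mol reaction energy in electronic energy between the minima at the two ends of the path at ωB97M-V/def2-TZVP//B3LYP-D3(BJ)/def2-SVP in the gas phase.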